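In `c1ccc(-c2ccc([C:2]3=[CH:5][C:8](=[O:10])[C:1](=[O:9])[O:4]3)cc2)nc1>>c1ccc(-c2ccc([C:2]([CH:5]=[C:8]=[O:10])=[O:4])cc2)nc1.[C-:1]#[O+:9]`, the five-membered ring of the reactant bears an aryl group on C2, one hydrogen on C5, and carbonyl oxygens on the adjacent carbons C8 and C1.

As drawn, from left to right, this step is a loss of carbon monoxide from a furan-2,3-dione to an alpha-oxoketene.

The aryl group is a para-disubstituted benzene ring whose other substituent is a pyridine ring, attached through the carbon next to the pyridine nitrogen. In the reactant, `[O:10]=[C:8]1[CH:5]=[C:2](c2ccc(-c3ccccn3)cc2)[O:4][C:1]1=[O:9]`, the five-membered ring holds four carbons and one oxygen, in the sequence C2, C5, C8, C1, O4, with a double bond between C2 and C5. C1 is the carbonyl carbon of a cyclic ester whose ring oxygen is O4, and C8 is a ketone carbon bonded directly to C1.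

Two bonds break, O4-C1 and C1-C8, and both are bonds to C1. No bond joins atoms that are unbonded in the reactant. The ring is cut at two places, C1 is removed from it, and O4, C2, C5 and C8 form an open chain. C1 and O9 end as carbon monoxide, `[C-:1]#[O+:9]`, where C1-O9 rises to a triple bond, with a formal negative charge on C1 and a formal positive charge on O9. The other product is `[O:10]=[C:8]=[CH:5][C:2](=[O:4])c1ccc(-c2ccccn2)cc1`. In this molecule O4-C2 rises to a double bond, and O4 is a terminal ketone oxygen. C5-C2 drops to a single bond. C8-C5 rises to a double bond, and C8 is the ketene carbon bearing O10.

Throughout this class one molecule becomes two; a single level serves throughout, B3LYP-D3(BJ)/def2-SVP in the gas phase, for geometries and harmonic frequencies too; both reaction energies are taken between the separate, relaxed molecules of the two sides, the reactant side's energy being taken off the product side's; each species counts as an ideal gas at 1 atm, 298.15 K. This step has an electronic reaction energy of 22.9 kcal/mol; in free energy it stands at 6.9 kcal/mol: a correction of -16.0 kcal/mol. One molecule ends as two, so vibration has turned into free motion: the entropy term alone comes to -13.2 kcal/mol; zero-point energy and thermal enthalpy make up the other -2.8 kcal/mol of the correction. Over all 8,144 computed steps in which one molecule becomes two, whatever their class, none larger than 24 non-hydrogen atoms, the corrections have their median at -15.1 kcal/mol; -17.1 kcal/mol to -13.3 kcal/mol holds four in five; a step of an unknown class can go by this: take 15.1 kcal/mol off its electronic reaction energy, give or take 2.0 kcal/mol. That margin comes from the steps counted, most of which lose a small molecule, and does not hold for every class: many steps that split a molecule take off about 18 kcal/mol. In this one class 350 steps are counted: median correction -15.7 kcal/mol, four fifths of them between -16.2 kcal/mol and -14.9 kcal/mol; this step lies inside that range. The reaction energy in free energy of a further step of this class is estimated by its electronic reaction energy less 15.7 kcal/mol, the margin being 0.8 kcal/mol (how far that range reaches from its median); the two margins come from how far the corrections scatter; the error of the level itself is in neither. On this step the coarser rule gives 7.8 kcal/mol against 6.9 kcal/mol computed: 0.9 kcal/mol apart, inside the coarser rule's margin of 2.0 kcal/mol. By the class's median, 22.9 kcal/mol less 15.7 kcal/mol, the estimate for this step is 7.2 kcal/mol: a gap of 0.3 kcal/mol to the computed 6.9 kcal/mol, inside the class's margin of 0.8 kcal/mol; here the class's rule comes nearer. With the geometries unchanged, a better level, ωB97M-V/def2-TZVP, gives this step an electronic reaction energy of +14.6 kcal/mol.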